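Here is the step as drawn: `[C@@](C)(CCOC(=O)c1ccc(cc1)[C@]1([C@H](O)CCC1(C)C)C)([CH2:3])O.COC([CH:4]=[CH2:2])=O>>C(C[C@]([CH2:3][CH2:2][CH:4]C(=O)OC)(O)C)OC(c1ccc([C@@]2(C(C)(CC[C@H]2O)C)C)cc1)=O`. C3 is a methylene end with an open valence. It hangs on a carbon that bears a methyl group, a hydroxyl group and a two-carbon chain running to an aryl ester. Further out in the substrate, the benzene ring carries a five-membered ring with its own hydroxyl group. On the methyl acrylate, C2 is the unsubstituted methylene end of the alkene, and C4 is the alkene carbon that carries the methyl ester group. Two changes have to be made: C3-C2 forms, and C2-C4 turns into a single bond. As drawn, no bond breaks. In the product the open valence sits on C4, next to the ester group. The step is an attack of a carbon radical on an alkene that carries an acceptor group.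

As someone planning a reaction, I want to know how close C3 and C2 are at the saddle point. How long is the alkene bond there? The computed structure shows a C3-C2 length of 2.33 Å at the saddle, with C2-C4 of length 1.35 Å at the transition state. The other two pictures of that bond have a C2-C4 length of 1.32 Å at the start of the path and C2-C4 measuring 1.48 Å at the path's end. For the forming bond, the computation finds C3-C2 measuring 1.54 Å at the path's product end.

How high is the climb, and where does the step finish? For the energies, numbers mean gas-phase electronic energy, counted from the partners' complex. Energies and structures were obtained with a neural network potential named OrbMol v2. The calculated step has a barrier of 3.9 kcal/mol. For the step as a whole, the computation returns a reaction energy of -29.5 kcal/mol, between the minima at either end. The barrier is counted from a single arrangement and conformer of the partners, and a lower one may exist. The potential aims to copy ωB97M-V in def2-TZVPD. A hydrogen bond that is not drawn joins a hydroxyl hydrogen of the substrate to a bridging oxygen of the methyl acrylate at the saddle point.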